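The forecaster's first thought was that two things should happen at once here. I write the reaction down before I go on: `CC[CH2:5]O[C:9](N)=[O:6]>>CC[C@H:5]1O[C@@:9]1(N)[OH:6]`. The reactant is `CCCOC(N)=O`, the product is `CC[C@H]1O[C@@]1(N)O`.

I read the drawing. C5 carries H5 and sits next to the ester oxygen. C9 is the carbonyl carbon, O6 its oxygen. C5-C9 forms. O6-H5 forms. C5-H5 breaks. C5, C9 and the ester oxygen end up in a three-membered ring. C9 keeps its amino group and now carries a hydroxyl group as well. At the saddle point the reacting atoms C5, H5, O6 and C9 make a ring of four atoms.

Now the reasoning from the structures alone. The forecaster reasoned that a hydrogen passing from carbon to oxygen through so small a cycle would be poorly aligned with both ends. It reasoned that C5 would have to let go of its hydrogen while it takes up a bond to the carbonyl carbon. The forecaster judged that the product should cost a great deal of energy. It argued that the carbamate group would give up the delocalisation of the amino lone pair and its strong carbonyl bond. It thought the small ring with two heteroatom substituents on one carbon would add to the price. The forecaster concluded that the barrier should be very high. It inferred that the transition state should look like the product. It pictured the new carbon-carbon contact as already fairly short and expected the carbon-hydrogen bond to be stretched. The hydrogen was expected to sit between its two partners, nearer the oxygen. In the forecaster's view the amino group would offer no help.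

I commit to that and turn to the optimised saddle point. I take the geometry before anything else. I start with the ring closure, where the calculation gives a C5-C9 distance of 2.05 Å at the transition state. For reference, the finished ring has a C5-C9 distance of 1.47 Å at the product end of the path. On this distance: the blind forecast of 1.95 Å for C5-C9 at the transition state came out 0.10 Å too short, which counts as a hit.

Next the hydrogen. It starts from a C5-H5 distance of 1.10 Å at the reactant end of the path. The saddle point has a C5-H5 distance of 2.10 Å at the transition state, and an O6-H5 distance of 0.99 Å. The forecast of 1.40 Å for C5-H5 came out 0.70 Å too short.

How far has each bond come? A word on definitions: bond orders are Wiberg bond orders in the IAO basis and charges are IAO charges. For the bond that breaks, C5-H5 stands at 91% of its change in bond order at the transition state. For the hydroxyl bond, O6-H5 stands at 87% of its change in bond order. For the ring bond, C5-C9 stands at 29% of its change in bond order. I note that on average the three forming and breaking bonds stand at 69% of their change in bond order. As for where the saddle point lies on the path, the blind forecast that the transition state would be late holds: the transition state is late.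

The sequence is the next question. Along the path C5-H5 and O6-H5 change together. Also, along the path C5-C9 lags behind C5-H5. And the path runs in one stage.

I check the charges on the carbon that gives up its hydrogen. I find C5 with a charge of -0.03 e at the reactant end of the path and then C5 with a charge of -0.33 e at the transition state.

Only the energy is left. The convention: energies are given in electronic energy at B3LYP-D3(BJ)/def2-SVP in the gas phase, unless something else is named, and a barrier is counted from the minimum at the reactant end of the path. The two ends of the path are separated by a 43.1 kcal/mol reaction energy in electronic energy between the minima at the two ends of the path at B3LYP-D3(BJ)/def2-SVP in the gas phase. The climb to the saddle point comes out as a barrier in electronic energy above the minimum at the reactant end of the path at B3LYP-D3(BJ)/def2-SVP in the gas phase that comes to 85.0 kcal/mol. Set against that number, the blind forecast of 78.0 kcal/mol for the barrier in electronic energy above the minimum at the reactant end of the path at B3LYP-D3(BJ)/def2-SVP in the gas phase came out 7.0 kcal/mol too low.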